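Which bonds have to be made and broken in `FC(F)(F)[C:4]1=[C:6](c2ccccc2Cl)[CH2:8][N:3]=[N:7][CH2:5]1>>FC(F)(F)[C:4]([C:6](c1ccccc1Cl)=[CH2:8])=[CH2:5].[N:3]#[N:7]`? C8-N3 and C5-N7 break, and no pair of atoms that stood apart in the ring becomes bonded. C8-C6 rises to a double bond, C4-C5 rises to a double bond, and C6-C4 drops to a single bond, while N3-N7 rises to a triple bond as N3 and N7 leave as dinitrogen. The six-membered ring opens at both carbon-nitrogen bonds, and the open chain carries the trifluoromethyl group on C4 and the chlorophenyl ring on C6. As drawn, from left to right, this step is a retro-Diels-Alder loss of dinitrogen from a 3,6-dihydropyridazine to a diene.

What has to be known before a barrier for this step means anything? One thing is where the structures come from: the saddle point and the minima on both sides were optimised at B3LYP-D3(BJ)/def2-SVP in gas phase. Every other level here is a single point on those structures. Then there is what remains open. How far does the barrier shift when the dispersion term is taken out? How far does it shift when the basis set is changed? And what is the barrier itself at each level? Each of these questions needs its own number. Throughout, energies are given in electronic energy at B3LYP-D3(BJ)/def2-SVP in the gas phase, unless something else is named, and a barrier is counted from the reactant at its lowest located minimum.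

Start with the dispersion term: at B3LYP-D3(BJ)/def2-SVP, in electronic energy, the D3(BJ) dispersion term moves the barrier, counted from the reactant at its lowest located minimum, by 0.9 kcal/mol, which counts as about the same. Now the basis set: going from B3LYP-D3(BJ)/def2-SVP to B3LYP-D3(BJ)/def2-TZVP//B3LYP-D3(BJ)/def2-SVP, in electronic energy in the gas phase, lowers the barrier, counted from the reactant at its lowest located minimum, by 1.6 kcal/mol.

A shift alone leaves the barriers themselves unnamed, and a careful reader wants them set down level by level. With the saddle point and the minima on both sides kept as optimised at B3LYP-D3(BJ)/def2-SVP, the barrier in electronic energy above the reactant at its lowest located minimum in the gas phase comes to 10.8 kcal/mol at B3LYP-D3(BJ)/def2-SVP, 11.7 kcal/mol at B3LYP/def2-SVP and 9.3 kcal/mol at B3LYP-D3(BJ)/def2-TZVP.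

One question remains: how much energy separates the reactant from the diene and dinitrogen once these two stand apart? The calculation arrives at a reaction energy in electronic energy between the separate, relaxed molecules of the two sides at B3LYP-D3(BJ)/def2-SVP in the gas phase that comes to -28.7 kcal/mol. Next comes a reaction energy in electronic energy between the separate, relaxed molecules of the two sides at B3LYP/def2-SVP//B3LYP-D3(BJ)/def2-SVP in the gas phase that comes to -32.4 kcal/mol. The remaining entry is a reaction energy in electronic energy between the separate, relaxed molecules of the two sides at B3LYP-D3(BJ)/def2-TZVP//B3LYP-D3(BJ)/def2-SVP in the gas phase that comes to -35.5 kcal/mol.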